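In `C1COC([C:9]#[N+:7][S-:3])O1.c1coc([C:5]#[N:6])n1>>c1coc(-[c:5]2[s:3][n:7][c:9](C3OCCO3)[n:6]2)n1` two bonds have to be made, C9-N6 and S3-C5, and none is drawn as broken. The step drawn here, read from left to right, is a 1,3-dipolar cycloaddition of a nitrile sulfide to a cyano group. Anyone who wants the product has to read the drawing atom by atom.

In `[S-:3][N+:7]#[C:9]C1OCCO1` the atoms are linked S3 to N7 to C9. S3 carries the formal minus charge, N7 the formal plus, and C9-N7 is drawn as a triple bond. C9 also holds a ring with two oxygens in it. In `[N:6]#[C:5]c1ncco1` the triple bond is N6-C5, and C5 sits on a ring with one oxygen and one nitrogen.

Now the product, `c1coc(-[c:5]2[n:6][c:9](C3OCCO3)[n:7][s:3]2)n1`. S3 has to end up bonded to C5, and C9 to N6. The new ring then runs S3, N7, C9, N6, C5 and back to S3: three of its atoms come from one molecule and two from the other. C9-N7 and N6-C5 are ring bonds there. The ring with two oxygens and the ring with one oxygen and one nitrogen come through as drawn, each on its old carbon. No formal charge is left in the drawing of the product.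

So the whole job is two new connections between two small molecules, and a chemist planning it wants to know what it costs and what it pays. Two definitions come in here. What follows is electronic energy at B3LYP-D3(BJ)/def2-SVP in the gas phase, with each barrier counted from the complex of the two partners, wherever nothing else is named. By bond order is meant the Wiberg bond order in the IAO basis.

Take the atom pairs C9-N6 and S3-C5, the two gaps in the drawing. 1% into the stretch of the path in which the bonds change, the electronic energy at B3LYP-D3(BJ)/def2-SVP in the gas phase stands at 5.7 kcal/mol above the complex of the two partners; C9-N6 is 2.69 Å long (bond order 0.04), S3-C5 is 2.87 Å long (0.09).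

How high is the barrier to making C9-N6 and S3-C5? The calculation finds a barrier that comes to 8.7 kcal/mol in electronic energy above the complex of the two partners at B3LYP-D3(BJ)/def2-SVP in the gas phase. Beside it stands a barrier that comes to 10.4 kcal/mol in electronic energy above the complex of the two partners at ωB97M-V/def2-TZVP//B3LYP-D3(BJ)/def2-SVP in the gas phase.

Where does the transition state lie? 38% of the stretch of the path in which the bonds change lies before the transition state. And how far have the two forming bonds come there? At the transition state the two forming bonds stand, on average, at 20% of their change in bond order; under 40% counts as early and over 60% as late, so it is early; the per cent of the stretch measures something else, the place on the way. The path has a single stage.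

Now the same two atom pairs again, C9-N6 and S3-C5, at the other edge of the stretch. 98% into the stretch of the path in which the bonds change, the electronic energy at B3LYP-D3(BJ)/def2-SVP in the gas phase stands at 41.0 kcal/mol below the complex of the two partners; C9-N6 is 1.41 Å long (bond order 1.19), S3-C5 is 1.86 Å long (1.07). From the point at 98% of that stretch the energy has 10.7 kcal/mol yet to fall to the minimum at the product end of the path. The step as a whole comes to a reaction energy of -51.7 kcal/mol in electronic energy between the minima at the two ends of the path at B3LYP-D3(BJ)/def2-SVP in the gas phase.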